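Which of the two possible orientations of the addition of `[O-][N+]#Cc1ccc(F)cc1` to `C=CCl` has the lower barrier, and what distinguishes the two transition states?

The labelled dipole is `Fc1ccc([C:9]#[N+:5][O-:6])cc1`: C9 carries the para-fluorophenyl ring and is bonded to N5, and N5 is bonded to the oxygen end, O6. The labelled alkene is `Cl[CH:1]=[CH2:8]`: C1 carries the chlorine and one hydrogen, and C8 is a methylene end with two hydrogens. Both ends of the dipole must bond to the alkene, and two bonds form on each path. The substituted carbon at oxygen path, drawn as `Fc1ccc([C:9]#[N+:5][O-:6])cc1.Cl[CH:1]=[CH2:8]>>Fc1ccc([C:9]2=[N:5][O:6][C@H:1](Cl)[CH2:8]2)cc1`, forms C9-C8 and O6-C1. Its product `Fc1ccc(C2=NO[C@H](Cl)C2)cc1` has the chlorine-bearing carbon next to the ring oxygen. The substituted carbon at carbon path, drawn as `Fc1ccc([C:9]#[N+:5][O-:6])cc1.Cl[CH:1]=[CH2:8]>>Fc1ccc([C:9]2=[N:5][O:6][CH2:8][C@@H:1]2Cl)cc1`, forms C9-C1 and O6-C8. Its product `Fc1ccc([C:9]2=[N:5][O:6][CH2:8][C@@H:1]2Cl)cc1` has the chlorine-bearing carbon next to C9. Each product holds a five-membered ring. On both paths the alkene bond C1-C8 drops to a single bond, and the dipole's C9-N5 triple bond drops to a double bond.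

The forecaster reasoned that the lone pair of the chlorine would enlarge the orbital coefficient at C8, and that C9 would pair with that end. The forecaster thought that the chlorine on C1 would obstruct the approach of the aryl-bearing C9, and that the small oxygen end would tolerate the chlorine. The forecaster expected that the substituted carbon at oxygen path would have the lower barrier, and it guessed a definite gap between the two.

Here the level is ωB97M-V/def2-TZVP//B3LYP-D3(BJ)/def2-SVP in the gas phase, energies are told in electronic energy and a barrier is measured from the separated molecules, save where something else is named. Turning to the two barriers: the blind forecast that the substituted carbon at oxygen path would have the lower barrier holds: the barrier in electronic energy above the separated molecules at ωB97M-V/def2-TZVP//B3LYP-D3(BJ)/def2-SVP in the gas phase on the substituted carbon at oxygen path, 14.3 kcal/mol, is lower than that on the substituted carbon at carbon path, 15.5 kcal/mol. On the size of the gap, the blind forecast of 2.5 kcal/mol for the gap by which the substituted carbon at oxygen path would lie below the other, both barriers taken in electronic energy above the separated molecules at ωB97M-V/def2-TZVP//B3LYP-D3(BJ)/def2-SVP in the gas phase, came out 1.3 kcal/mol too large, which counts as a hit.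

Each path passes through a transition state in which the reacting atoms form a ring of five atoms. The two forming bonds are the distances to look at. The calculation locates C9-C8 at 2.18 Å and O6-C1 at 2.39 Å at the transition state of the substituted carbon at oxygen path. Its rival has C9-C1 at 2.20 Å and O6-C8 at 2.24 Å at the transition state of the substituted carbon at carbon path. As for the position along the path, the transition state is early in both paths.

With both saddle points in place, the barriers can be set against each other directly. In the computed energies, the barrier in electronic energy above the separated molecules at ωB97M-V/def2-TZVP//B3LYP-D3(BJ)/def2-SVP in the gas phase of the substituted carbon at oxygen path lies 1.2 kcal/mol below that of the substituted carbon at carbon path. The substituted carbon at oxygen path is favoured over the substituted carbon at carbon path, of the paths computed.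

The charges come next. By bond order is meant the Wiberg bond order in the IAO basis, by charge the IAO charge, at B3LYP-D3(BJ)/def2-SVP. At the ends of the dipole, the two paths are about the same in the charge on C9 and the charge on O6, all at the transition state. The alkene carbons are the atoms to compare. In one orientation C8 bonds to C9 and C1 bonds to O6, and there the optimised structure has C8 with a charge of -0.32 e at the transition state of the substituted carbon at oxygen path and C1 with a charge of -0.12 e. In the other orientation C8 bonds to O6 and C1 bonds to C9, and the structure carries C8 with a charge of -0.25 e at the transition state of the substituted carbon at carbon path and C1 with a charge of -0.17 e.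

Beyond the saddle points lie the two ring products. For these, the reaction energy in electronic energy between the separate, relaxed molecules of the two sides at ωB97M-V/def2-TZVP//B3LYP-D3(BJ)/def2-SVP in the gas phase on the substituted carbon at oxygen path, -53.3 kcal/mol, is lower than that on the substituted carbon at carbon path, -48.8 kcal/mol. One closing comparison stands beside the gap: the barrier in electronic energy above the separated molecules at B3LYP-D3(BJ)/def2-SVP in the gas phase on the substituted carbon at carbon path, 10.3 kcal/mol, and that on the substituted carbon at oxygen path, 9.5 kcal/mol, are about the same.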